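How high is the barrier to the one new carbon-carbon bond in this step? The reaction as drawn is `COc1cc2nc([S@+]([O-])Cc3nc(Cl)c4c(-c5ccc(Cl)cc5)csc4n3)[nH]c2[cH:2][cH:5]1.[CH3:6]>>CO[C]1C=c2nc([S@+]([O-])Cc3nc(Cl)c4c(-c5ccc(Cl)cc5)csc4n3)[nH]c2=[CH:2][C@H:5]1[CH3:6]`. What happens here is an attack of a small carbon radical on a ring carbon of a six-membered aromatic ring. One bond forms, C5-C6, and none breaks. C6 is the carbon of the methyl radical. C5 is a ring carbon of the substrate that bears one hydrogen. One of its neighbours carries the methoxy group, and the other, C2, bears one hydrogen and joins a ring-fusion carbon. The side chain attached through sulfur, with its two chlorine atoms, holds no reacting atom. In the product C5 bears both its hydrogen and the methyl group, C5-C2 becomes a single bond, and the methoxy-bearing carbon is drawn as the radical centre. How long is the forming bond at the transition state? The calculation places C5-C6 at 2.22 Å at the transition state, against C5-C6 at 1.54 Å at the path's product end. And what does the ring bond do across the three structures? Its lengths are C5-C2 at 1.37 Å at the start of the path, C5-C2 at 1.40 Å in the transition structure and C5-C2 at 1.50 Å in the path's last minimum. Now the energies, with this convention: values are gas-phase electronic energy, measured from the separate molecules. Both energies and geometries are those of OrbMol v2 (a neural network potential). How high is the climb to that saddle point? The step has a 6.7 kcal/mol barrier. Where does it finish? The two sides are separated by a reaction energy that comes to -22.5 kcal/mol between the separate, relaxed molecules of the two sides. The barrier is that of a single initial conformer. The potential mimics ωB97M-V/def2-TZVPD. To match DFT on like steps, the energy of the separated reactants was raised by four tenths of a kcal/mol.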